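Which groups sit on the reacting atoms of `COc1ccc([C@H:7]([CH:8]=[CH2:3])[S:4][C:1]#[N:9])cc1>>COc1ccc(/[CH:7]=[CH:8]/[CH2:3][N:9]=[C:1]=[S:4])cc1`?

As drawn, from left to right, this step is a [3,3]-sigmatropic rearrangement of an allylic cyanate or thiocyanate to an isocyanate or isothiocyanate.

In the reactant, `[CH2:3]=[CH:8][C@H:7]([S:4][C:1]#[N:9])c1ccc(OC)cc1`, C7 carries four different groups and is a stereocentre: a hydrogen, a benzene ring with a methoxy group para to C7, a vinyl group made of C8 and C3, and the sulfur S4. C8 bears one hydrogen, and C3 is a methylene end with two hydrogens. S4 bears the cyano group, in which C1 is triple-bonded to N9, and N9 bears nothing further. The benzene ring and its methoxy group stand outside the list of bonds that change.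

Which atoms make up the reacting unit? Read from N9, an open chain runs through C1, S4, C7 and C8 to C3, and its two ends, N9 and C3, are unbonded in the reactant. At the saddle point the reacting atoms form a ring of six atoms.

Which bonds change? N9-C3 forms and S4-C7 breaks. C1-S4 rises to a double bond, and so does C7-C8. N9-C1 drops from a triple to a double bond, and C8-C3 drops to a single bond.

What is new in the product, `COc1ccc(/[CH:7]=[CH:8]/[CH2:3][N:9]=[C:1]=[S:4])cc1`? The methylene carbon C3 now bears N9 of an isothiocyanate group, in which C1 is double-bonded to both N9 and S4. C7 bears its hydrogen and the benzene ring, and its double bond to C8 is drawn trans. The stereocentre at C7 is gone.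

Counted from the reactant at its lowest located minimum: electronic energies, gas phase, geometries from B3LYP-D3(BJ)/def2-SVP throughout.

20.7 kcal/mol at M06-2X/def2-TZVP, 21.9 kcal/mol at ωB97M-V/def2-TZVP: this step's barrier moves by +1.2 kcal/mol between the two.

Over 165 steps of the class, computed alike, that change has a median of -2.2 kcal/mol; its middle eight tenths run from -2.8 kcal/mol to -1.1 kcal/mol: this step lies over the upper end of that span.

A next step of this class computed alike: its barrier at M06-2X/def2-TZVP plus the class's median, give or take 1.1 kcal/mol, is what to expect at ωB97M-V/def2-TZVP: it held in eight of ten or more of these steps.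

Tried on this step: 18.5 kcal/mol expected, 21.9 kcal/mol found at ωB97M-V/def2-TZVP: off by 3.4 kcal/mol, outside the allowance.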